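How far along its path does the saddle point of this step lie, and how does that compare with other steps of its kind?

That is a good question to take slowly. Begin at the reactant end of the path, before any bond has started to change. The reaction as drawn is `[CH3:8][OH:5].Cc1cccc(/[CH:7]=[N:2]/C)c1>>[CH2:8]=[O:5].Cc1cccc([CH2:7][NH:2]C)c1`. The step drawn here, read from left to right, is an uncatalysed transfer of two hydrogens from an alcohol to an imine.

At this end, two separate molecules stand side by side. The alcohol `[CH3:8][OH:5]` is methanol: one carbon, C8, joined by a single bond to the oxygen O5. C8 carries three hydrogens and no other group, and H8 is the one of those three that takes part. O5 is bonded to C8 and to its hydrogen, H5. The imine `C/[N:2]=[CH:7]/c1cccc(C)c1` has a double bond between the carbon C7 and the nitrogen N2. N2 bears a methyl group. C7 bears one hydrogen and a benzene ring, and that ring has a methyl group of its own at a meta position relative to the ring carbon joined to C7.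

Now read across to the other end of the reaction. H8 leaves C8 and ends up on C7: H8-C8 breaks and H8-C7 forms. H5 leaves O5 and ends up on N2: O5-H5 breaks and H5-N2 forms. That makes two bonds that form and two that break, all four of them bonds to hydrogen. Two further bonds change their order in the same step. C8-O5 rises to a double bond, and C7-N2 drops to a single bond. The methyl group on N2, the benzene ring on C7 and the other two hydrogens on C8 stay where they are drawn.

The products are formaldehyde `[CH2:8]=[O:5]` and the secondary amine `C[NH:2][CH2:7]c1cccc(C)c1`. Counting atoms in the products, C8 ends with two hydrogens and O5 with none. In the amine, C7 carries two hydrogens and the benzene ring, and N2 carries the former H5, the methyl group and C7. One hydrogen has passed from carbon to carbon, the other from oxygen to nitrogen.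

At B3LYP-D3(BJ)/def2-SVP in the gas phase: electronic energies, counted from the complex of the two partners; a bond's progress is the share made of its change in Wiberg bond order between the path's two ends. This step's barrier is 35.3 kcal/mol and its reaction energy +9.1 kcal/mol. The saddle point in numbers: H8-C7 1.52 Å (bond order 0.34), H5-N2 1.09 Å (bond order 0.68), H8-C8 1.29 Å (bond order 0.57) and O5-H5 1.48 Å (bond order 0.21). The 76 steps of its class, computed alike, have a median of 52% for how far the four forming and breaking bonds have come at the saddle point, and eight of ten lie between 49% and 56%; here it is 56% on the mean: this step lies at the upper edge of that span, within a point of its end. Up to a reaction energy of +3.8 kcal/mol, their median, these steps make up the less uphill half, with saddle points at a median of 50%; the other half at 54%: in this class the bonds have come less far at the saddle points of the less uphill steps; this step is of the more uphill half. Three classes, computed alike and ordered by their median reaction energies, each with that median and, behind it, the median of how far the bonds have come at its saddle points: a 1,3-dipolar cycloaddition of a nitrile imine to an alkyne, 156 steps: -108.0 kcal/mol, 15%; a propargyl Claisen-type [3,3]-sigmatropic rearrangement to an allene, 190 steps: -24.2 kcal/mol, 38%; this step's class, 76 steps: +3.8 kcal/mol, 52%. Within 4 points of the median of this step's class: there lie eight of ten or more of its steps, and so much a next step of the class has to allow for; less far the less uphill that next step is.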